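The forecaster could see the structures, the bonds that change, the level and the medium. It could see no number from the calculation. Here is the drawing it worked from, with labels on the reacting atoms: `n1n(-c2ccccc2)[c:3](c(c1C)Cc1c(cccc1)C(F)(F)F)[O-:1].C=C[CH2:4][Br:5]>>c1(C(F)(F)F)ccccc1Cc1[c:3](n(nc1C)-c1ccccc1)[O:1][CH2:4]C=C.[Br-:5]`. What happens here is a displacement of halide from an alkyl halide by an aryloxide.

Reading the drawing as a bench chemist would, O1 carries the negative charge and is bonded to C3, a ring carbon next to the nitrogen that bears a phenyl group. The other ring neighbour of C3 carries a benzyl group with a trifluoromethyl group on its phenyl ring. In the allyl bromide, C4 is the methylene carbon, bonded to Br5 and to the vinyl group. In the product, O1 is bonded to C4 and the bromine has left as bromide. So O1-C4 forms and C4-Br5 breaks.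

The forecaster reasoned that the charge on O1 would be shared with C3 and the ring. That sharing should make the oxygen a moderate nucleophile and should raise the barrier. The forecaster thought that the vinyl group beside C4 would help from the other side. It expected bromide to be a good leaving group. The forecaster concluded that these pulls together would set the height of the barrier. It expected C4-Br5 to be stretched at the saddle point, and it expected O1-C4 to stay longer than a finished bond.

Now for the calculation. Behind energies and coordinates stands OrbMol v2, which is a neural network potential. The measure is gas-phase electronic energy, from the complex of the two partners, save where noted.

What is the barrier? The computation finds a 16.0 kcal/mol barrier. The blind forecast of 13.0 kcal/mol for the barrier lay 3.0 kcal/mol too low. The path began from a single starting conformer.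

Next comes the saddle point itself, and here charges and Wiberg bond orders are those of GFN2-xTB. Looking at the two partners, the substrate has given up charge at the transition state, and the allyl bromide has taken up charge at the saddle point. Three bonds have numbers in this structure, and it shows an O1-C4 bond order of 0.33 at the saddle, a C4-Br5 bond order of 0.40 and a C3-O1 bond order of 1.29.

The lengths come one bond at a time, beginning with the carbon-oxygen bond that forms. The product has O1-C4 of length 1.45 Å in the path's last minimum. The saddle point has an O1-C4 length of 2.01 Å in the transition state. The forecast of 2.02 Å for O1-C4 turned out 0.01 Å too long.

The bond to bromine comes next. The reactant has C4-Br5 at 1.98 Å at the start of the path. The saddle point has C4-Br5 measuring 2.55 Å at the saddle. The forecast of 2.36 Å for C4-Br5 proved 0.19 Å too short. The potential approximates ωB97M-V in def2-TZVPD.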